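`OC[C:5](/[CH:6]=[CH:9]\[CH:7]=[CH2:8])=[CH2:2]>>OC[C:5]1=[CH:6][CH:9]=[CH:7][CH2:8][CH2:2]1`

`CCC(=O)[C:5](/[CH:6]=[CH:9]\[CH:7]=[CH2:8])=[CH2:2]>>CCC(=O)[C:5]1=[CH:6][CH:9]=[CH:7][CH2:8][CH2:2]1`

Read from left to right, both reactions drawn here are of one class: each is a 6 pi electrocyclic ring closure.

One group is changed between the two structures: the hydroxymethyl member carries a methylene bearing a hydroxyl on C5, and the propanoyl member carries on that atom a carbonyl carbon bearing an ethyl group. The remainder is drawn alike. Each reactant is an open chain of six carbon atoms, running C8, C7, C9, C6, C5, C2, with three alternating double bonds. In both reactions the chain ends are joined: C8-C2 forms, and no bond breaks outright. Within the chain, C8-C7 drops to a single bond, C9-C6 drops to a single bond and C5-C2 drops to a single bond. C7-C9 rises to a double bond, and C6-C5 rises to a double bond. C5 takes no new bond to a further atom, but it is directly bonded to C2, one end of the new bond, so the varied group sits next to an atom of C8-C2. Each product is a cyclohexadiene, a ring of six carbon atoms holding two double bonds. In it, C8 and C2 are neighbouring methylene carbons, and the varied group stands on a ring double bond at C5. The hydroxymethyl member gives a primary alcohol, and the propanoyl member gives an ethyl ketone.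

All barriers here are electronic energies in the gas phase; no structure is optimised anew for either level: the geometries are those of B3LYP-D3(BJ)/def2-SVP; gaps of 1.0 kcal/mol or less are left uncalled; a barrier means, for both members, the height above the reactant at its lowest located minimum.

The barriers at M06-2X/def2-TZVP are 28.0 kcal/mol for the hydroxymethyl member and 25.8 kcal/mol for the propanoyl member, a gap of 2.2 kcal/mol with the propanoyl member as the lower.

The hydroxymethyl member's barrier stands at 27.8 kcal/mol and the propanoyl member's at 25.8 kcal/mol at ωB97M-V/def2-TZVP; between the two lies a gap of 2.0 kcal/mol, the propanoyl member being the lower.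

Going from M06-2X/def2-TZVP to ωB97M-V/def2-TZVP, the barrier of the hydroxymethyl member moves by -0.2 kcal/mol, that of the propanoyl member by 0.0 kcal/mol; the gap between the two, counted as the propanoyl member's barrier less the hydroxymethyl member's, changes from -2.2 kcal/mol to -2.0 kcal/mol, by 0.2 kcal/mol.

Over 108 counted pairs, made of 88 reactions of this class, by size, the median move is 0.2 kcal/mol for a barrier and 0.3 kcal/mol for a gap, and eight gaps of ten move by 0.4 kcal/mol or less; the order that is called at M06-2X/def2-TZVP, in 64 pairs, stands at ωB97M-V/def2-TZVP in 50, is turned round in none and is too close to call in 14; this pair is among those counted.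

As for a further pair of this class, the gap at ωB97M-V/def2-TZVP is usually found within 0.4 kcal/mol of the gap at M06-2X/def2-TZVP; a barrier's own median move, 0.2 kcal/mol, does not exceed a gap's 0.3 kcal/mol; these numbers are on the change of level alone, not on how true either level is.

Here the gap moves by 0.2 kcal/mol, which is within the allowance of 0.4 kcal/mol; the pair's order holds: the propanoyl member has the lower barrier at M06-2X/def2-TZVP and at ωB97M-V/def2-TZVP.

How often such an estimate holds was counted on some computed cases of the class; for further cases it may hold less often.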